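`C=CC[N:2]=[N+:7]=[N-:9].CN(C)[CH:6]=[CH2:5]`

The ring of atoms in which the bonds change is, at the saddle point, a ring of five: N2, N7, N9, C6 and C5. The reaction that contains these atoms, as drawn, is `C=CC[N:2]=[N+:7]=[N-:9].CN(C)[CH:6]=[CH2:5]>>C=CC[N:2]1[N:7]=[N:9][C@H:6](N(C)C)[CH2:5]1`. As drawn, from left to right, this step is a 1,3-dipolar cycloaddition of an azide to an alkene.

The azide is `C=CC[N:2]=[N+:7]=[N-:9]`, and the alkene that reacts is `[CH2:5]=[CH:6]N(C)C`. Three of the five atoms come from the azide. N2 is the nitrogen that carries the allyl group through its methylene carbon. N7 is the central nitrogen, drawn with a formal positive charge. N9 is the terminal nitrogen, drawn with a formal negative charge and carrying no substituent. The other two atoms come from the alkene. C6 is the carbon that bears the dimethylamino group and one hydrogen. C5 is the methylene end, with two hydrogens and no other substituent.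

Two bonds form in this step. N2-C5 joins the allyl-bearing nitrogen of the azide to the methylene end of the alkene, and N9-C6 joins the terminal nitrogen to the carbon that bears the dimethylamino group. No bond breaks as drawn. N2-N7 drops to a single bond, and C5-C6 drops to a single bond. N7-N9 is drawn as a double bond in the azide and in the product alike. The formal charges on N7 and N9 are gone from the drawn product.

The product is `C=CC[N:2]1[CH2:5][C@@H:6](N(C)C)[N:9]=[N:7]1`, a neutral five-membered ring. In it, N2 is bonded to N7, to C5 and to the allyl group. C6 is bonded to N9, to C5, to the dimethylamino nitrogen and to one hydrogen, and it is drawn with one configuration. The dimethylamino group therefore stands directly on a ring carbon next to N9, and the allyl group stands directly on a ring nitrogen next to C5. The carbon-carbon double bond of the allyl group is drawn on both sides of the arrow and lies outside the reacting atoms. The drawings show the two ends of the path, and the path between them belongs to the calculation.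

How far a bond has come means the share that it has made of its change in Wiberg bond order between the path's two ends; energies are electronic, at B3LYP-D3(BJ)/def2-SVP, in the gas phase, counted from the complex of the two partners. This step's barrier is 23.0 kcal/mol and its reaction energy -18.1 kcal/mol. At the saddle point N2-C5 measures 2.05 Å (bond order 0.39) and N9-C6 measures 2.29 Å (bond order 0.30). There the two forming bonds have come 36% of their way on the mean; in its class, 434 steps computed alike, the median is 35% and eight of ten lie between 26% and 39%: this step lies inside that span. Cut in two at their median reaction energy, -21.0 kcal/mol, these steps part so: the more downhill half has its saddle points at a median of 34%, the other half at 37%: in this class the bonds have come less far at the saddle points of the more downhill steps; this step is of the less downhill half. Its class beside two others computed alike, in the order of their median reaction energies; each gives that median and the median of how far the bonds have come at the saddle points: an allylboration of an aldehyde, 67 steps: -36.4 kcal/mol, 38%; this step's class, 434 steps: -21.0 kcal/mol, 35%; a [1,5]-sigmatropic hydrogen shift, 508 steps: -3.4 kcal/mol, 49%. A next step of this step's class has 9 points to allow for around the class's median: eight of ten or more of its steps keep within that; less far the more downhill that next step is.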